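Question: follow the reaction `CC(C)(C)C[C:3]#[CH:1].C[BH:7]C>>CC(C)(C)C/[CH:3]=[CH:1]/[B:7](C)C` along its path, from the structures to the energies, and say where the transition state lies.

The bonds to be made are C1-B7 and C3-H7, and the bond to be broken is B7-H7. C1 is the terminal carbon of the alkyne and carries one hydrogen of its own, on both sides of the arrow. C3 is the inner carbon of the alkyne. It is bonded to a methylene carbon, and that methylene carbon is bonded to a quaternary carbon with three methyl groups, the tert-butyl group. On the left of the arrow, B7 holds two methyl groups and H7. On the right, B7 holds the same two methyl groups and C1. The former H7 now stands on C3, the carbon that carries the alkyl chain, and C1 and C3 are joined by a double bond where the left side has a triple bond. The methyl groups on B7 and the tert-butyl group hold none of the bonds that are drawn as forming or breaking.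

As drawn, from left to right, this step is a hydroboration of an alkyne by a free monomeric borane, boron and hydrogen adding to one side over four centres.

The drawn structures say which atoms change partners, and they give no energies and no distances along the way. Those have to come from the calculation. For all that comes now, unless the sentence names something else, read every energy as electronic energy at B3LYP-D3(BJ)/def2-SVP in the gas phase and every barrier as measured from the complex of the two partners. By bond order is meant the Wiberg bond order in the IAO basis.

Where do B7, C1, C3 and H7 stand at the opening of the stretch? 2% of the way along the stretch of the path in which the bonds change, the electronic energy at B3LYP-D3(BJ)/def2-SVP in the gas phase lies 2.2 kcal/mol above the complex of the two partners; C1-B7 measures 2.27 Å (bond order 0.20), C3-H7 measures 2.42 Å (0.00), B7-H7 measures 1.22 Å (0.94).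

How high is the climb? The calculation puts it at a 5.8 kcal/mol barrier at B3LYP-D3(BJ)/def2-SVP in the gas phase, in electronic energy, above the complex of the two partners, with a 6.6 kcal/mol barrier at ωB97M-V/def2-TZVP//B3LYP-D3(BJ)/def2-SVP in the gas phase, in electronic energy, above the complex of the two partners beside it.

Where does the transition state lie? The three forming and breaking bonds have made 30% of their change in bond order at the transition state, on average: by that measure (under 40% early, over 60% late) it is early; where it lies on the way, in per cent of the stretch, is another measure.

The bond to watch at the saddle point is C1-B7. At the transition state, C1-B7 is further along than C3-H7, and C1-B7 is further along than B7-H7 at the transition state.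

How do C1-B7, C3-H7 and B7-H7 stand further on along the stretch? 32% of the way along the stretch of the path in which the bonds change, the electronic energy at B3LYP-D3(BJ)/def2-SVP in the gas phase lies 5.8 kcal/mol above the complex of the two partners; C1-B7 measures 1.75 Å (bond order 0.58), C3-H7 measures 1.82 Å (0.13), B7-H7 measures 1.25 Å (0.75).

The point at 32% of that stretch is not the path's end: its energy stands 53.5 kcal/mol above the minimum at the product end of the path. For the whole step, the calculation gives a -47.7 kcal/mol reaction energy at B3LYP-D3(BJ)/def2-SVP in the gas phase, in electronic energy, between the minima at the two ends of the path.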